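The forecaster thought at once of a ring being torn apart and rebuilt. Let us put that on the board. We start from `C[c:1]1[n:4][cH:3][c:2](C)[n:9]1O`, a five-membered ring in which N9 carries the hydroxyl group and is joined to C1 and C2, while N4 is joined to C1 and C3. We end at `C/[C:1]([N:4]1[CH:3]=[C:2]1C)=[N:9]\O`. The bond C2-N4 forms and the bond N9-C2 breaks. C2, C3 and N4 then make up a three-membered ring, and C1, N9 and the oxygen hang outside it as a side chain on N4. The reacting atoms C2, N9, C1 and N4 form a ring of four atoms at the transition state.

Now the reasoning from the structures alone. The forecaster reasoned that the reactant enjoys delocalization over all five ring atoms, and it reasoned that giving this up should be costly. The forecaster judged the small unsaturated ring of the product to be an unfavourable place to arrive at. It thought that the hydroxyl group on N9 might ease the departure of that nitrogen from C2, and it thought that the methyl group on C2 might steady that carbon while it bridges. The forecaster concluded that the step should still be strongly uphill. From that the forecaster inferred a transition state that would look like the product. The new bond to N4 was expected to be largely in place by then, and the old bond to N9 was expected to be stretched but still present.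

We turn to the geometry of the saddle point. The calculation gives 2.04 Å for C2-N4 and 2.54 Å for N9-C2 at the transition state. For scale we write beside these N9-C2 at 1.38 Å at the reactant end of the path, and C2-N4 at 1.49 Å at the product end of the path. The vibration that carries the molecule over the top has a single imaginary frequency of 314i cm-1, and of the stretching of the two forming and breaking bonds in the imaginary mode, C2-N4 makes up 88%.

How far have the two bonds come? A word on conventions: the bond orders are of Wiberg's kind, in the IAO basis and the charges are IAO charges, at B3LYP-D3(BJ)/def2-SVP. The calculation gives a C2-N4 bond order of 0.60 at the transition state and an N9-C2 bond order of 0.13. In terms of progress, C2-N4 stands at 66% of its change in bond order, and N9-C2 stands at 90% of its change in bond order. As for the sequence, along the path C2-N4 lags behind N9-C2. For the pair as a whole, the two forming and breaking bonds have made 78% of their change in bond order on average at the transition state. The nitrogen that lets go also deserves a look: the calculation gives a charge of 0.07 e on N9 at the reactant end of the path and a charge of -0.22 e on N9 at the transition state.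

Now we need energies, and here energies are given in electronic energy at ωB97M-V/def2-TZVP//B3LYP-D3(BJ)/def2-SVP in the gas phase, unless something else is named, and a barrier is counted from the minimum at the reactant end of the path. Across the methods we have, on this one geometry the barrier in electronic energy above the minimum at the reactant end of the path in the gas phase comes to 97.5 kcal/mol at B3LYP-D3(BJ)/def2-SVP, 100.7 kcal/mol at M06-2X/def2-TZVP and 99.3 kcal/mol at ωB97M-V/def2-TZVP. For the whole step the calculation gives a reaction energy of 76.8 kcal/mol in electronic energy between the minima at the two ends of the path at ωB97M-V/def2-TZVP//B3LYP-D3(BJ)/def2-SVP in the gas phase.

With that on the board we go through the items one at a time. On the height of the climb: the blind forecast of 62.0 kcal/mol for the barrier in electronic energy above the minimum at the reactant end of the path at ωB97M-V/def2-TZVP//B3LYP-D3(BJ)/def2-SVP in the gas phase came out 37.3 kcal/mol too low. On the forming bond: the blind forecast of 1.80 Å for C2-N4 at the transition state came out 0.24 Å too short. On the breaking bond: the forecast of 2.05 Å for N9-C2 came out 0.49 Å too short. On the place of the saddle point along the path: the blind forecast that the transition state would be late holds: the transition state is late.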